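The forecaster has the drawing on the board and nothing more: the structures, the bonds that change, the level and the medium. What it lacks is every number of the calculation. So let us stand where it stands and look at the same drawing, `C[C@H:1]1[C:2](c2ccccc2F)=[CH:5][CH2:4][S:7]1(=O)=O>>C/[CH:1]=[C:2](\c1ccccc1F)[CH:5]=[CH2:4].O=[S:7]=O`.

We walk round the left-hand side slowly. That molecule is a five-membered ring. S7 bears two oxygens and is joined to C1 and to C4. C1 carries a methyl group, C2 carries the ortho-fluorophenyl group, and C4 is the methylene end of the ring. The ring double bond runs between C2 and C5. On the right-hand side C1-S7 and C4-S7 break and sulfur dioxide stands apart. C1-C2 rises to a double bond, C5-C4 rises to a double bond, and C2-C5 drops to a single bond.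

The step drawn here, read from left to right, is a cheletropic loss of sulfur dioxide from a 3-sulfolene to a diene.

Now the reasoning from the drawing alone. The forecaster reasoned that the whole cost would lie in stretching the two carbon-sulfur bonds. Those bonds would have to stretch until the pi system of the growing diene could take over. The aryl group on C2 should conjugate with that diene and ease the barrier. The methyl group on C1 should help too by stabilising the partly broken bond at its carbon. The forecaster judged C1-S7 to be the weaker of the two bonds at the more substituted ring carbon. C1-S7 should then stand longer than C4-S7 at the transition state. The forecaster concluded that the transition state should be central and roughly midway between ring and separated fragments. It reasoned its way from there to one figure for the barrier and one length for each breaking bond.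

Three questions stay on the board: how long the two bonds are at the saddle point, how the saddle point looks, and how high the climb is. We open the calculation with the shape of the path. The path has a single stage.

Geometry comes next, and we begin with C1-S7. The optimised ring has a C1-S7 distance of 1.85 Å at the reactant end of the path, and the saddle point has a C1-S7 distance of 2.21 Å at the transition state. On that bond, the forecast of 2.55 Å for C1-S7 is 0.34 Å longer than the calculated value.

Now we turn to C4-S7. The ring starts from a C4-S7 distance of 1.84 Å at the reactant end of the path, and the saddle point has a C4-S7 distance of 2.39 Å at the transition state. The forecast of 2.35 Å for C4-S7 is 0.04 Å shorter than the calculated value and counts as a hit. Set side by side, C1-S7 at the transition state, 2.21 Å, is shorter than C4-S7, 2.39 Å. The blind forecast that C1-S7 would be the longer of the two does not hold.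

The saddle point has a single imaginary frequency of 288i cm-1. Looking at that motion, of the stretching of the two breaking bonds in the imaginary mode, C1-S7 makes up 40%.

To see how the electrons have moved we need one more convention: the charges are IAO charges and the bond orders are of Wiberg's kind, in the IAO basis, at B3LYP-D3(BJ)/def2-SVP. The saddle point carries a bond order of 0.40 for C1-S7 at the transition state and a bond order of 0.31 for C4-S7. Along the four-carbon chain it has a bond order of 1.28 for C1-C2, a bond order of 1.42 for C5-C4 and a bond order of 1.45 for C2-C5. The sulfur starts from 1.90 e on S7 at the reactant end of the path and stands at 1.51 e on S7 at the transition state in the saddle point.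

Where on the road from ring to fragments does the saddle point stand? Bond by bond, C1-S7 has made 48% of its change in bond order, and C4-S7 has made 60% of its change in bond order. The two breaking bonds have made 54% of their change in bond order on average, with a synchronicity of 0.90 at the transition state. The blind forecast that the transition state would be central holds: this is a central transition state.

That leaves the energies, and we fix the ground rules for them here: barriers are counted from the minimum at the reactant end of the path; unless something else is named they are given in free energy (low modes after Grimme, 1 M), in the gas phase, at PBE0-D3(BJ)/def2-SVP//B3LYP-D3(BJ)/def2-SVP. We compare the ring with the diene and sulfur dioxide, and the calculation gives a reaction energy of 9.5 kcal/mol in free energy (low modes after Grimme, 1 M) between the minima at the two ends of the path at PBE0-D3(BJ)/def2-SVP//B3LYP-D3(BJ)/def2-SVP in the gas phase.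

We wrap the molecule in a continuum next. Going from the gas phase to the SMD (solvation model based on density) continuum model of toluene at B3LYP-D3(BJ)/def2-SVP, in electronic energy, moves the barrier, counted from the reactant at its lowest located minimum, by 0.9 kcal/mol, which counts as about the same. Going from the gas phase to the SMD (solvation model based on density) continuum model of acetonitrile at B3LYP-D3(BJ)/def2-SVP, in electronic energy, raises the barrier, counted from the reactant at its lowest located minimum, by 1.6 kcal/mol.

Now the height of the climb itself. Keeping the structures of the saddle point and of the minima on both sides as B3LYP-D3(BJ)/def2-SVP gave them, the barrier in free energy (low modes after Grimme, 1 M) above the minimum at the reactant end of the path in the gas phase is 16.7 kcal/mol at B3LYP-D3(BJ)/def2-SVP, 28.7 kcal/mol at PBE0-D3(BJ)/def2-TZVP, 30.1 kcal/mol at ωB97M-V/def2-TZVP, 25.3 kcal/mol at ωB97X-D/def2-SVP and 23.8 kcal/mol at PBE0-D3(BJ)/def2-SVP. The blind forecast of 31.0 kcal/mol for the barrier in free energy (low modes after Grimme, 1 M) above the minimum at the reactant end of the path at PBE0-D3(BJ)/def2-SVP//B3LYP-D3(BJ)/def2-SVP in the gas phase lies 7.2 kcal/mol over the calculated value.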